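`C=[C:5]1[C:9](=O)[O:1][CH2:7]1`

Two bonds have to break in this step, C9-C5 and C7-O1; no new bond forms between atoms that were unconnected. The reactant `C=[C:5]1[C:9](=O)[O:1][CH2:7]1` is drawn as a ring of four members, made up of C5, C9, O1 and C7, with a methylene group attached by a double bond to C5 and a carbonyl oxygen on C9. Once the two ring bonds are cut, the remaining two ring bonds each belong to a separate fragment. C7-C5 rises to a double bond and, with the methylene group already on C5, gives `C=C=C`. C9-O1 rises to a double bond and, with the carbonyl oxygen already on C9, gives `O=C=O`. At the saddle point the reacting atoms form a ring of four atoms.

The drawn structures say which bonds change; they carry no energies. How high is the barrier to this fragmentation, and how does the reaction energy come out between the two ends of the path? And how does each number depend on the level chosen, given that the saddle point and the minima on both sides were optimised once, at B3LYP-D3(BJ)/def2-SVP, with every other level applied as a single point to those structures? A convention is needed before any value is quoted: unless something else is named, an energy here is an electronic energy at B3LYP-D3(BJ)/def2-SVP in the gas phase, and a barrier is counted from the minimum at the reactant end of the path.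

At the level of the optimisation, the calculation finds a 49.1 kcal/mol barrier in electronic energy above the minimum at the reactant end of the path at B3LYP-D3(BJ)/def2-SVP in the gas phase. It is accompanied by a reaction energy in electronic energy between the minima at the two ends of the path at B3LYP-D3(BJ)/def2-SVP in the gas phase that comes to -6.4 kcal/mol.

The next level to consider carries the same name apart from the dispersion term. Here the fragmentation has a 49.7 kcal/mol barrier in electronic energy above the minimum at the reactant end of the path at B3LYP/def2-SVP//B3LYP-D3(BJ)/def2-SVP in the gas phase. As for the difference, set against B3LYP-D3(BJ)/def2-SVP, B3LYP/def2-SVP//B3LYP-D3(BJ)/def2-SVP moves the barrier, counted from the minimum at the reactant end of the path, by 0.6 kcal/mol, which counts as about the same, both in electronic energy in the gas phase. The two ends of the path are separated by a reaction energy in electronic energy between the minima at the two ends of the path at B3LYP/def2-SVP//B3LYP-D3(BJ)/def2-SVP in the gas phase that comes to -7.2 kcal/mol.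

The third level differs in both parts of its name. For the same step it yields a 53.6 kcal/mol barrier in electronic energy above the minimum at the reactant end of the path at ωB97M-V/def2-TZVP//B3LYP-D3(BJ)/def2-SVP in the gas phase, and with it a reaction energy in electronic energy between the minima at the two ends of the path at ωB97M-V/def2-TZVP//B3LYP-D3(BJ)/def2-SVP in the gas phase that comes to -5.9 kcal/mol. For this one saddle point, set against B3LYP-D3(BJ)/def2-SVP, ωB97M-V/def2-TZVP//B3LYP-D3(BJ)/def2-SVP raises the barrier, counted from the minimum at the reactant end of the path, by 4.5 kcal/mol, both in electronic energy in the gas phase.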